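How high is the barrier when these two molecules close a ring, and how far does it differ from one setting to the next?

Let us begin with the ring of six reacting atoms at the transition state, which you can read off the reaction as drawn: `F[C:6](=[CH2:8])[CH:7]=[O:2].C1C[CH:9]=[CH:5]O1>>F[C:6]1=[CH:7][O:2][C@@H:9]2CCO[C@@H:5]2[CH2:8]1`. Four of those atoms come from the aldehyde `[CH2:8]=[C:6](F)[CH:7]=[O:2]`. There C8 is a methylene end, double-bonded to C6; C6 carries the fluorine and a single bond to C7; and C7 carries one hydrogen and a double bond to O2. That gives a chain of four atoms with two double bonds, C8-C6 and C7-O2, joined by the single bond C6-C7. The other two atoms come from the cyclic enol ether `[CH:9]1=[CH:5]OCC1`, a five-membered ring with one oxygen in it. Its double bond is C5-C9: C5 is the carbon that carries the ring oxygen, and C9 is the carbon that carries a ring methylene.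

Now walk around the ring: C8 to C6 to C7 to O2 to C9 to C5 and back to C8. Two of these links are missing in the reactants, and they are the bonds to make. C8-C5 forms, joining the methylene end to the carbon that carries the ring oxygen. O2-C9 forms at the other carbon of the old double bond. The remaining links change their order. C8-C6 drops to a single bond, C7-O2 drops to a single bond, and C5-C9 drops to a single bond. C6-C7 rises to a double bond. No hydrogen moves, and C6 keeps its fluorine. All six changes belong to the same step, and the transition state is endo.

The product `F[C:6]1=[CH:7][O:2][C@@H:9]2CCO[C@@H:5]2[CH2:8]1` holds a new six-membered ring with one oxygen, O2, fused along C5-C9 to the five-membered ring of the enol ether. The fluorine now stands on the double bond C6-C7, and O2 links C7 to C9. C5 keeps its ring oxygen, and C8, still a methylene, links C5 to C6. C5 and C9 each keep one hydrogen and are drawn as stereocentres.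

Energies are electronic, at B3LYP-D3(BJ)/def2-SVP; the barrier is counted from the complex of the two partners; each number in a solvent rests on single points at the gas-phase geometries and is set against the gas phase; 0.5 kcal/mol or less counts as about the same. The calculation gives the step a barrier of 28.2 kcal/mol in the gas phase. For acetonitrile, the conductor-like model lowers the barrier by 1.3 kcal/mol; SMD lowers it by 1.3 kcal/mol. For toluene, the conductor-like model lowers the barrier by 0.7 kcal/mol; SMD lowers it by 0.6 kcal/mol. In the conductor-like model the barrier comes out 0.6 kcal/mol lower in acetonitrile than in toluene. Charges are IAO charges. The labelled atoms are C8, C6, C7 and O2 of the aldehyde with C5 and C9 of the cyclic enol ether; at them C8-C5 and O2-C9 form, C6-C7 rises to a double bond, and C8-C6, C7-O2 and C5-C9 drop to single bonds. At the transition state the labelled atoms bear 0.33 e less charge, signs aside, than at the reactant end of the path. Take 100 steps computed alike whose labelled atoms bear over 0.10 e less charge, signs aside, at the transition state: acetonitrile in the conductor-like model lowers the barrier in 31 of them, leaves it about the same in 36 and raises it in 33; this step is among the 31 with the lower barrier; in SMD acetonitrile lowers this step's barrier.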